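`O[C@H]1[C@@H]2[N:1]3[C@H:3]1[CH2:7][C@H:9]23`

Which of the bonds C7-C3, C9-N1, C9-C7 and C3-N1 have to be broken, and which made double, in `O[C@H]1[C@@H]2[N:1]3[C@H:3]1[CH2:7][C@H:9]23>>O[C@H]1[C@@H]([CH:9]=[CH2:7])[N:1]=[CH:3]1`? Sorted by what happens to the bonds, this step stands with steps that start from one molecule, from two public data sets, recomputed alike, in which likewise a carbon-carbon bond breaks, a carbon-nitrogen bond breaks, a carbon-carbon single bond becomes a double bond and a carbon-nitrogen single bond becomes a double bond. For the class it counts which bonds change and which of them share an atom, nothing else in the molecule; no member has more than 9 non-hydrogen atoms.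

What is the reactant? It is a saturated cage of six ring atoms, five carbons and one nitrogen, with a hydroxyl group as its one substituent. N1 carries three ring bonds: to C3, to C9 and to a methine carbon without a label. That methine carbon is also bonded to C9, and these three atoms make a three-membered ring. It is bonded as well to the carbon bearing the hydroxyl group, which is bonded to C3, giving a four-membered ring through N1. C7 is a methylene bridge between C3 and C9, and with N1 these make the other four-membered ring.

Which bonds are lost? C7-C3 breaks and C9-N1 breaks. Both belong to the ring through C7, and C9-N1 also belongs to the three-membered ring.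

What is new in the product, `[CH2:7]=[CH:9][C@H]1[N:1]=[CH:3][C@H]1O`? C9-C7 rises to a double bond, a vinyl group on the methine carbon with C7 as its methylene end. C3-N1 rises to a double bond inside the four-membered ring that remains. C3 now bears one hydrogen and the hydroxyl-bearing carbon.

The geometries come from B3LYP-D3(BJ)/def2-SVP; the barriers, electronic energies in the gas phase, count from the minimum at the reactant end of the path. At B3LYP/def2-SVP this step's barrier is 51.5 kcal/mol, at B3LYP-D3(BJ)/def2-SVP 51.1 kcal/mol: a move by -0.4 kcal/mol. That move has a median of -0.5 kcal/mol in its class (87 steps computed alike) and runs from -0.8 kcal/mol to +0.1 kcal/mol in eight of ten: this step lies inside that span. A small median move, -0.5 kcal/mol: the allowance is what to mind; take the barrier at B3LYP/def2-SVP of a next step computed alike and add the median of its class; the barrier at B3LYP-D3(BJ)/def2-SVP should lie within 0.6 kcal/mol of that: it held in eight of ten or more of these steps. Taken as it is, this step's barrier at B3LYP/def2-SVP misses the one at B3LYP-D3(BJ)/def2-SVP by 0.4 kcal/mol; the class's median added gives a sum of 51.0 kcal/mol, 0.1 kcal/mol away: within the allowance. This step belongs to the 87 steps counted.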